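`O=[S@:9](c1cccnc1)[O:7][CH2:3][C:8](Cl)=[CH2:2]`

We begin with the ring of five atoms in which the bonds change: S9, O7, C3, C8 and C2. On the board the step is `O=[S@:9](c1cccnc1)[O:7][CH2:3][C:8](Cl)=[CH2:2]>>O=[S:9](c1cccnc1)([CH2:2][C:8](Cl)=[CH2:3])=[O:7]`. The step drawn here, read from left to right, is a [2,3] rearrangement of an allyl sulfinate to an allyl sulfone.

Let us walk round the left-hand structure. S9 carries the pyridine ring and a doubly bonded oxygen, and a single bond joins it to O7. O7 is joined to the methylene carbon C3, and C3 to C8. C8 carries the chlorine and a double bond to the terminal carbon C2. On the right-hand structure, S9 is joined to C2 and C3 has lost its oxygen. So C2-S9 forms and C3-O7 breaks. In the drawing, C8-C3 rises to a double bond, C2-C8 drops to a single bond, and O7-S9 rises to a double bond. The chlorine stays on C8 from one side of the arrow to the other.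

Now the open questions. Do the two bonds change in a single motion, or does the path pass through separate pieces that then rejoin? Which bond has moved further at the saddle point? Where does the charge go? And how high is the pass?

The path runs in one stage. The optimised saddle point has a single imaginary frequency of 348i cm-1 and lengths of 2.50 Å for C2-S9 and 2.02 Å for C3-O7 at the transition state. For reference we set beside these C3-O7 measuring 1.42 Å at the reactant end of the path and C2-S9 measuring 1.84 Å at the product end of the path.

How far has each bond come? A word on terms: the bond orders are of Wiberg's kind, in the IAO basis and the charges are IAO charges, at B3LYP-D3(BJ)/def2-SVP. At the saddle point we find C2-S9 with a bond order of 0.24 at the transition state and C3-O7 with a bond order of 0.39. C2-S9 has covered 33% of the way to its product bond order, and C3-O7 has covered 60% of the way to its product bond order. As for the sequence, along the path C2-S9 lags behind C3-O7. In the motion across the saddle point, of the stretching of the two forming and breaking bonds in the imaginary mode, C3-O7 makes up 84%. On average the two forming and breaking bonds stand at 46% of their change in bond order at the transition state, and the saddle point is central.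

What do the other bonds of the ring look like at this point? We read C8-C3 with a bond order of 1.39 at the transition state, C2-C8 with a bond order of 1.47 and O7-S9 with a bond order of 1.00.

And the charge on the two atoms that stay bonded to each other? For the oxygen we compare O7 with a charge of -0.56 e at the reactant end of the path with O7 with a charge of -0.73 e at the transition state. For the sulfur the pair is S9 with a charge of 1.24 e at the reactant end of the path and S9 with a charge of 1.46 e at the transition state.

That leaves the energies. For these, the level is ωB97M-V/def2-TZVP//B3LYP-D3(BJ)/def2-SVP in the gas phase, the energies are given in free energy (low modes after Grimme, 1 M) and a barrier is counted from the minimum at the reactant end of the path, unless something else is named. How high is the pass? The calculation gives a 35.9 kcal/mol barrier in free energy (low modes after Grimme, 1 M) above the minimum at the reactant end of the path at ωB97M-V/def2-TZVP//B3LYP-D3(BJ)/def2-SVP in the gas phase. And where does the step end? It closes with a reaction energy of -10.3 kcal/mol in free energy (low modes after Grimme, 1 M) between the minima at the two ends of the path at ωB97M-V/def2-TZVP//B3LYP-D3(BJ)/def2-SVP in the gas phase.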